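Which bonds have to be made and broken in `[CH:5]#[N+:6][CH2-:1].CN(C)/[CH:3]=[CH:9]/C#N>>CN(C)[C@H:3]1[CH2:1][N:6]=[CH:5][C@@H:9]1C#N`, and what does the barrier of this step come to?

The step drawn here, read from left to right, is a 1,3-dipolar cycloaddition of a nitrile ylide to an alkene.

Two bonds have to be made, C5-C9 and C1-C3, and C3-C9, the double bond of the alkene, drops to a single bond. No bond is broken outright in the drawing: every atom of both reactants stands in the product.

Take the two molecules one at a time. The ylide is a chain of three heavy atoms: C5, N6 and C1. C5 bears one hydrogen and is joined to N6 by a triple bond. N6 carries a formal positive charge and has C1 as its other neighbour. C1 is a methylene end with a formal negative charge. The two ends of this chain, C5 and C1, are the atoms that receive the new bonds.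

The alkene has two carbons, C3 and C9, each with one hydrogen. C3 bears the dimethylamino group, and C9 bears the cyano group. The drawing places these two groups trans across C3-C9. Their atoms carry no labels, and both groups stand unchanged in the product.

The partners are joined end to end: C5 bonds to C9, the carbon with the cyano group, and C1 bonds to C3, the carbon with the dimethylamino group.

What is new in the product is a five-membered ring of C3, C1, N6, C5 and C9, with a double bond between C5 and N6 and no formal charge on any atom. C3 and C9 are stereocentres, each with its configuration drawn.

B3LYP-D3(BJ)/def2-SVP for energies, geometries and harmonic frequencies alike, ideal gases at 298.15 K and 1 atm each; in this class two molecules meet at the saddle point, and barriers count from the separated molecules.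

From electronic to Gibbs free energy a barrier adds three changes: zero-point energy, thermal enthalpy, and entropy times minus the temperature.

9.9 kcal/mol in electronic energy, 22.7 kcal/mol in free energy: a correction of +12.8 kcal/mol.

The entropy term alone comes to +12.4 kcal/mol: at the saddle point two molecules move as one unit, and free motion has turned into vibration.

Four in five of 104 counted reactions of the class show a correction from +12.6 kcal/mol to +13.8 kcal/mol, median +13.2 kcal/mol; here it lies inside that range.

A margin of 0.6 kcal/mol around the electronic barrier plus 13.2 kcal/mol took in at least four in five of these reactions: keep it for a further reaction.

Here: 23.1 kcal/mol by the sum, 22.7 kcal/mol by the calculation: 0.4 kcal/mol apart, inside the margin.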